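`c1cc(/[CH:7]=[CH:8]/[CH2:9][O:5][C:6]#[N:1])ccn1`

The reacting carbon C7 bears a pyridine ring and one hydrogen, and the ring is joined to it through the ring carbon across from the ring nitrogen. Next to C7 stands C8, with one hydrogen, and next to C8 stands C9, a methylene carbon that bears the oxygen O5. O5 is bonded to C6, and C6 to the terminal nitrogen N1, so the oxygen and the cyano group make up a cyanate group on C9. The reaction as drawn is `c1cc(/[CH:7]=[CH:8]/[CH2:9][O:5][C:6]#[N:1])ccn1>>c1cc([C@H:7]([N:1]=[C:6]=[O:5])[CH:8]=[CH2:9])ccn1`. The step drawn here, read from left to right, is a [3,3]-sigmatropic rearrangement of an allylic cyanate or thiocyanate to an isocyanate or isothiocyanate.

In the reactant, a carbon-carbon double bond joins C7 and C8 and is drawn trans, with the pyridine ring at its C7 end and C9 at its C8 end. The six atoms C7, C8, C9, O5, C6 and N1 therefore form an open chain, and its two ends, C7 and N1, are the atoms that become bonded. N1-C7 forms and O5-C9 breaks, so one bond forms and one bond breaks. Four further bonds change in the same step. C6-O5 rises to a double bond, and N1-C6 drops from a triple to a double bond, which turns the cyano nitrogen and the oxygen into the two ends of an isocyanate group. C9-C8 rises to a double bond, and C8-C7 drops to a single bond, which leaves C9 as the methylene end of a vinyl group. At the saddle point, the reacting atoms form a ring of six atoms.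

In the product, C7 bears four different groups: the pyridine ring, one hydrogen, the isocyanate nitrogen N1 and the vinyl carbon C8. It is drawn with one configuration. The pyridine ring is drawn the same on both sides of the reaction, and its nitrogen bears no substituent. Neither structure carries a formal charge.

A bond's progress is the share made of its change in Wiberg bond order from end to end of the path; the energies, electronic, in the gas phase, at B3LYP-D3(BJ)/def2-SVP, count from the minimum at the reactant end of the path. 14.1 kcal/mol up to the saddle point, -26.4 kcal/mol from end to end of the path. The saddle point has N1-C7 at 2.47 Å (bond order 0.16) and O5-C9 at 2.08 Å (bond order 0.31). 40%: so far, on the mean, the two forming and breaking bonds have come at the saddle point; over 162 steps of the class, computed alike, the median is 38%, and the middle eight tenths run from 34% to 41%: this step lies at the upper edge of that span, within a point of its end. Of these steps the half with a reaction energy of -29.8 kcal/mol or under has its saddle points at a median of 36%, the other half at 40%: in this class the bonds have come less far at the saddle points of the more downhill steps; this step is of the less downhill half. Over 87 classes computed alike the classes' saddle points lie at a median of 27% in the most downhill third of the classes, by their median reaction energies (-107.9 kcal/mol to -31.5 kcal/mol), of 39% in the middle third and of 51% in the third at the uphill end (-9.5 kcal/mol to +39.7 kcal/mol); this step's class, at -29.8 kcal/mol, stands in the middle third; for related steps textbooks know this direction, the more downhill the earlier the saddle point, as the Hammond postulate. A next step of this step's class has 4 points to allow for around the class's median: eight of ten or more of its steps keep within that; less far the more downhill that next step is.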